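Which bonds change in `CC(=O)/[CH:1]=[N+:6](/C)[O-:2].COC[C:4]#[CH:9]>>COC[C:4]1=[CH:9][O:2][N:6](C)[C@H:1]1C(C)=O`, and how high is the barrier of this step?

As drawn, from left to right, this step is a 1,3-dipolar cycloaddition of a nitrone to an alkyne.

Two bonds have to be made, C1-C4 and O2-C9, and no bond has to break outright. C1-N6, a double bond in the nitrone, drops to a single bond. C4-C9, a triple bond in the alkyne, drops to a double bond.

Now take the nitrone atom by atom. C1 is its carbon end: it carries one hydrogen and an acetyl group, whose carbonyl stands unchanged on both sides of the arrow. N6 is bonded to C1 and O2, carries a methyl group and has a formal positive charge. O2 is the oxygen end, bonded to N6 alone, with a formal negative charge.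

The alkyne has two different ends. C4 is the substituted carbon and carries a methoxymethyl group, whose ether oxygen takes no part in the bonds that change. C9 is the terminal carbon and carries one hydrogen. The labels give the pairing: C1, the carbon end of the nitrone, bonds to the substituted carbon C4, and O2, the oxygen end, bonds to the terminal carbon C9.

The product has a new five-membered ring, and its formal charges are gone. C1 is now a stereocentre bearing hydrogen, the acetyl group, N6 and C4, while O2 links N6 to C9.

On geometries from B3LYP-D3(BJ)/def2-SVP throughout: electronic energies in the gas phase, with barriers from the separated molecules.

15.1 kcal/mol at B3LYP/def2-SVP, 6.6 kcal/mol at B3LYP-D3(BJ)/def2-SVP: this step's barrier moves by -8.5 kcal/mol between the two.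

In its class, 194 steps computed alike, the same change comes to -7.7 kcal/mol in the median and to between -9.1 kcal/mol and -6.1 kcal/mol in eight of ten: this step lies inside that span.

For a next step of this class computed alike: add the class's median to the barrier at B3LYP/def2-SVP and allow for 1.6 kcal/mol: so near the sum came to the barrier at B3LYP-D3(BJ)/def2-SVP in eight of ten or more of these steps.

For this step too the sum came within the allowance: 7.4 kcal/mol, 0.8 kcal/mol from its barrier at B3LYP-D3(BJ)/def2-SVP.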